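`Fc1cc(F)cc([C@@H:3]2[CH2:7][CH:1]=[N:9]2)c1`

The bonds at stake are C7-C3, C7-C1, N9-C3 and C1-N9, in the step `Fc1cc(F)cc([C@@H:3]2[CH2:7][CH:1]=[N:9]2)c1>>Fc1cc(F)cc(/[CH:3]=[N:9]/[CH:1]=[CH2:7])c1`. The step drawn here, read from left to right, is a four-electron ring opening of a 1-azetine.

The reactant holds a four-membered ring with one nitrogen in it, and a phenyl ring with two fluorines is attached to that ring. The phenyl ring stands on C3, the carbon joined to both C7 and N9. C7-C3 breaks. C7-C1 rises to a double bond, N9-C3 rises to a double bond, and C1-N9 drops to a single bond. The four-membered ring is gone in the product, an open chain in which C3, N9, C1 and C7 stand in a row.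

How high is the saddle point between these two structures? One saddle point can carry several numbers, all of them correct, and each needs its terms stated. Energies are given in electronic energy at ωB97M-V/def2-TZVP//B3LYP-D3(BJ)/def2-SVP in the gas phase, unless something else is named, and a barrier is counted from the reactant at its lowest located minimum. On that footing the calculation gives the ring opening a barrier of 30.7 kcal/mol in electronic energy above the reactant at its lowest located minimum at ωB97M-V/def2-TZVP//B3LYP-D3(BJ)/def2-SVP in the gas phase.

What becomes of that number when the bare electronic energy gives way to other kinds of energy? Zero-point energy comes in next, and the step then shows a barrier of 29.1 kcal/mol in electronic energy with zero-point energy above the reactant at its lowest located minimum at ωB97M-V/def2-TZVP//B3LYP-D3(BJ)/def2-SVP in the gas phase. The enthalpy of activation is the heat taken up at constant pressure in bringing the reactant to the transition state. For this step the calculation has a barrier of 29.1 kcal/mol in enthalpy above the reactant at its lowest located minimum at ωB97M-V/def2-TZVP//B3LYP-D3(BJ)/def2-SVP in the gas phase. Free energy comes next, with a barrier of 29.6 kcal/mol in free energy (harmonic, 1 atm) above the reactant at its lowest located minimum at ωB97M-V/def2-TZVP//B3LYP-D3(BJ)/def2-SVP in the gas phase. The other standard state gives a barrier of 29.6 kcal/mol in free energy (harmonic, 1 M) above the reactant at its lowest located minimum at ωB97M-V/def2-TZVP//B3LYP-D3(BJ)/def2-SVP in the gas phase. The treatment of the low modes brings a barrier of 29.3 kcal/mol in free energy (low modes after Grimme, 1 atm) above the reactant at its lowest located minimum at ωB97M-V/def2-TZVP//B3LYP-D3(BJ)/def2-SVP in the gas phase. That treatment on the other standard state brings a barrier of 29.3 kcal/mol in free energy (low modes after Grimme, 1 M) above the reactant at its lowest located minimum at ωB97M-V/def2-TZVP//B3LYP-D3(BJ)/def2-SVP in the gas phase.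

Does the number depend on the method that prices the same structures? Keeping the structures of the saddle point and of the minima on both sides as B3LYP-D3(BJ)/def2-SVP gave them, the barrier in electronic energy above the reactant at its lowest located minimum in the gas phase is 26.6 kcal/mol at B3LYP-D3(BJ)/def2-SVP, 25.2 kcal/mol at B3LYP-D3(BJ)/def2-TZVP, 31.5 kcal/mol at ωB97X-D/6-311+G(d,p), 32.5 kcal/mol at ωB97X-D/def2-SVP and 30.7 kcal/mol at ωB97M-V/def2-TZVP. Taken one change at a time, in electronic energy in the gas phase, the change from B3LYP-D3(BJ)/def2-SVP to B3LYP-D3(BJ)/def2-TZVP//B3LYP-D3(BJ)/def2-SVP lowers the barrier, counted from the reactant at its lowest located minimum, by 1.4 kcal/mol. On the same structures, in electronic energy in the gas phase, the change from B3LYP-D3(BJ)/def2-SVP to ωB97X-D/6-311+G(d,p)//B3LYP-D3(BJ)/def2-SVP raises the barrier, counted from the reactant at its lowest located minimum, by 4.9 kcal/mol. On those structures again, in electronic energy in the gas phase, the change from B3LYP-D3(BJ)/def2-SVP to ωB97X-D/def2-SVP//B3LYP-D3(BJ)/def2-SVP raises the barrier, counted from the reactant at its lowest located minimum, by 6.0 kcal/mol.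

What happens to the barrier once a continuum surrounds the molecule? For one solvent, going from the gas phase to a conductor-like polarizable continuum model of toluene at B3LYP-D3(BJ)/def2-SVP, in electronic energy, moves the barrier, counted from the reactant at its lowest located minimum, by 0.3 kcal/mol, which counts as about the same, and going from the gas phase to the SMD (solvation model based on density) continuum model of toluene at B3LYP-D3(BJ)/def2-SVP, in electronic energy, raises the barrier, counted from the reactant at its lowest located minimum, by 1.1 kcal/mol. For the other solvent, going from the gas phase to a conductor-like polarizable continuum model of acetonitrile at B3LYP-D3(BJ)/def2-SVP, in electronic energy, moves the barrier, counted from the reactant at its lowest located minimum, by 0.5 kcal/mol, which counts as about the same, and going from the gas phase to the SMD (solvation model based on density) continuum model of acetonitrile at B3LYP-D3(BJ)/def2-SVP, in electronic energy, raises the barrier, counted from the reactant at its lowest located minimum, by 1.4 kcal/mol.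

Where does the step lead? The ring opening has a reaction energy in electronic energy between the minima at the two ends of the path at B3LYP-D3(BJ)/def2-SVP in the gas phase that comes to -12.6 kcal/mol. The step also has a reaction energy in electronic energy between the minima at the two ends of the path at ωB97M-V/def2-TZVP//B3LYP-D3(BJ)/def2-SVP in the gas phase that comes to -6.8 kcal/mol.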